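Start where nothing has changed yet, and ask only what the drawings allow. One partner is `N[CH:7]=[O:3]`, a carbon C7 double-bonded to the oxygen O3 and carrying an amino group. The other is `N/[CH:1]=[CH:4]\N`, two carbons C1 and C4 joined by a double bond, each with an amino group of its own. The product is `N[CH:7]1[O:3][CH:1](N)[CH:4]1N`, a ring of four atoms made of C7, O3, C1 and C4.

What has to happen to get there? Two bonds are new: C7-C4 forms, and O3-C1 forms. The double bond C4-C1 drops to a single bond, and C7-O3 drops to a single bond as well. The four reacting atoms are the four ring atoms, so the transition state is itself a ring of four.

The drawings stop at that point, and three questions stay open. Do the two new bonds form side by side, or one after the other? Where on the path does the top lie? How high is it?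

Two conventions have to be fixed, or the numbers mean nothing. On the bonds, the bond orders are of Wiberg's kind, in the IAO basis. On the energies, energies are given in electronic energy at B3LYP-D3(BJ)/def2-SVP in the gas phase, unless something else is named, and a barrier is counted from the complex of the two partners.

Now to the reactant end of the path. What needs to be known there is how far apart the two pairs of atoms stand and what the energy is. The calculation gives a clear entry: at 3% of the stretch of the path in which the bonds change the electronic energy at B3LYP-D3(BJ)/def2-SVP in the gas phase is 21.4 kcal/mol above the complex of the two partners, with C7-C4 at 2.30 Å (bond order 0.09), O3-C1 at 2.53 Å (0.02).

The next thing to look at is the sequence, with an eye on each of the two new bonds separately. For the carbon-carbon contact, the calculation finds that C7-C4 is half changed at 34% of the stretch of the path in which the bonds change. For the oxygen-carbon contact, O3-C1 is half changed at 61% of that stretch. As for the sequence as a whole, along the path O3-C1 lags behind C7-C4. Does that split the route into separate parts? According to the calculation, the path runs in one stage.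

Where is the top? By the calculation, the transition state lies at 44% of the stretch of the path in which the bonds change. And which of the two new bonds has come further at that place? There, at the transition state, O3-C1 is less advanced than C7-C4.

How high is it? The calculation gives a barrier of 47.9 kcal/mol in electronic energy above the complex of the two partners at B3LYP-D3(BJ)/def2-SVP in the gas phase. A sceptic asks for a second opinion on the same geometry, and that one gives a barrier of 46.5 kcal/mol in electronic energy above the complex of the two partners at ωB97M-V/def2-TZVP//B3LYP-D3(BJ)/def2-SVP in the gas phase.

What remains is the product end. The things to look at there are the two ring bonds, their lengths and bond orders, and the energy that goes with them: at 99% of the stretch of the path in which the bonds change the electronic energy at B3LYP-D3(BJ)/def2-SVP in the gas phase is 24.1 kcal/mol above the complex of the two partners, with C7-C4 at 1.53 Å (bond order 0.95), O3-C1 at 1.59 Å (0.79).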